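`COC(=O)c1ccc[c:1](=[O:2])[nH:5]1.[OH2:7]`

Exam question: follow the step drawn below along its path, from the reactant end to the product end, and state how high its barrier stands.

Answer. Two bonds have to be made, H5-O7 and O2-H7, and two have to be broken, H5-N5 and O7-H7. The reaction as drawn is `COC(=O)c1ccc[c:1](=[O:2])[nH:5]1.[OH2:7]>>COC(=O)c1ccc[c:1]([OH:2])[n:5]1.[OH2:7]`. As drawn, from left to right, this step is a tautomerisation by a 1,3-proton shift over one relay molecule.

The ring of the left-hand molecule has six atoms and bears an ester group. Its nitrogen N5 carries H5, and its carbon C1 carries O2 by a double bond. The second molecule on the left is water, and O7 is its oxygen, with H7 as one of its hydrogens. On the right, the same ring has lost H5 from N5, O2 carries the former H7, and the water molecule holds the former H5 on O7 in place of H7. C1-O2 drops to a single bond. The ester group stays as drawn on both sides. N5 and O2 are both joined to C1, so the net change moves a hydrogen from N5 to O2 across one three-atom unit, and O7 is the relay.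

As to the numbers, energies are given in electronic energy at B3LYP-D3(BJ)/ma-def2-SVP (with p functions on hydrogen) in a conductor-like polarizable continuum model of water, unless something else is named, and a barrier is counted from the complex of the two partners; the geometries were optimised in that medium too. Bond orders enter as well: the bond orders are of Wiberg's kind, in the IAO basis.

The atoms to watch are H5 with O7, and O2 with the former H7. At 3% of the stretch of the path in which the bonds change the electronic energy at B3LYP-D3(BJ)/ma-def2-SVP (with p functions on hydrogen) in a conductor-like polarizable continuum model of water is 1.5 kcal/mol above the complex of the two partners, with H5-O7 at 1.74 Å (bond order 0.10), O2-H7 at 1.68 Å (0.14), H5-N5 at 1.04 Å (0.77), O7-H7 at 0.99 Å (0.74).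

Where does the transition state lie? 52% of the stretch of the path in which the bonds change lies before the transition state. Early or late is judged here by the bond orders: on average the four forming and breaking bonds have come 51% of their way at the transition state (early under 40%, late over 60%), which makes it central; the place on the way, in per cent of the stretch, is a second measure.

Which lengths and bond orders belong to the transition state? At 52% of the stretch of the path in which the bonds change the electronic energy at B3LYP-D3(BJ)/ma-def2-SVP (with p functions on hydrogen) in a conductor-like polarizable continuum model of water is 15.4 kcal/mol above the complex of the two partners, with H5-O7 at 1.22 Å (bond order 0.42), O2-H7 at 1.22 Å (0.43), H5-N5 at 1.29 Å (0.45), O7-H7 at 1.22 Å (0.44).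

How high is the barrier? The climb comes out as a 15.4 kcal/mol barrier at B3LYP-D3(BJ)/ma-def2-SVP (with p functions on hydrogen) in a conductor-like polarizable continuum model of water, in electronic energy, above the complex of the two partners. Beside it stands a 16.0 kcal/mol barrier at ωB97M-V/def2-TZVP//B3LYP-D3(BJ)/ma-def2-SVP (with p functions on hydrogen) in a conductor-like polarizable continuum model of water, in electronic energy, above the complex of the two partners.

Do the bonds change together or one after the other? Along the path H5-O7 and O2-H7 change together, and along the path H5-N5 and O7-H7 change together. The path has a single stage.

The atoms to watch now are H5 with N5, and H7 with O7. At 98% of the stretch of the path in which the bonds change the electronic energy at B3LYP-D3(BJ)/ma-def2-SVP (with p functions on hydrogen) in a conductor-like polarizable continuum model of water is 4.7 kcal/mol above the complex of the two partners, with H5-O7 at 1.00 Å (bond order 0.72), O2-H7 at 1.00 Å (0.70), H5-N5 at 1.73 Å (0.15), O7-H7 at 1.66 Å (0.15). The calculation finds a reaction energy of 4.0 kcal/mol at B3LYP-D3(BJ)/ma-def2-SVP (with p functions on hydrogen) in a conductor-like polarizable continuum model of water, in electronic energy, between the minima at the two ends of the path.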